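`CC(=O)[C:5]1=[N:1][C@H:8](C)[CH2:2]1`

C2-C8, C2-C5, N1-C8 and C5-N1 are the bonds that have to be made and broken in `CC(=O)[C:5]1=[N:1][C@H:8](C)[CH2:2]1>>CC(=O)[C:5](/[N:1]=[CH:8]\C)=[CH2:2]`. C2-C8 breaks. C2-C5 rises to a double bond. N1-C8 rises to a double bond. C5-N1 drops to a single bond.

What does the reactant contain? As drawn, it has a four-membered ring of one nitrogen and three carbons. Walking round the ring, N1 is double-bonded to C5, C5 is joined to C2, C2 is joined to C8, and C8 closes the ring at N1. C5 carries the acetyl group. C2 is a methylene carbon. C8 carries a methyl group and one hydrogen, and it is the stereocentre of the reactant.

What becomes of the ring? C2-C8 is the one ring bond that is lost, so the ring opens and the four atoms stay linked as a chain: C2, C5, N1, C8. The product is open-chain, with a methylene end at C2. C2 is double-bonded to C5, C5 is single-bonded to N1, and N1 is double-bonded to C8. C8 keeps its methyl group and its hydrogen and is no stereocentre in the product. The acetyl group stays on C5 on both sides, and none of its bonds changes.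

How do the electrons balance? In arrow bookkeeping, the pair of C2-C8 goes to C2-C5, and the double-bond pair of C5-N1 goes to N1-C8. The four changes belong to the same step, with one saddle point between reactant and product.

How high is that saddle point?

Each number in a solvent rests on single points at the gas-phase geometries, in electronic energy at B3LYP-D3(BJ)/def2-SVP, and is set against the gas phase; the barrier is counted from the minimum at the reactant end of the path; up to 0.5 kcal/mol counts as about the same. For this ring opening the calculation finds a barrier of 37.6 kcal/mol in the gas phase.

In acetonitrile the conductor-like model lowers the barrier by 0.3 kcal/mol and SMD raises it by 0.7 kcal/mol: the first counts as about the same as in the gas phase. In toluene the conductor-like model lowers the barrier by 0.1 kcal/mol and SMD raises it by 0.7 kcal/mol: the first counts as about the same as in the gas phase. Between the two solvents in the conductor-like model the barrier differs by 0.2 kcal/mol, which counts as about the same.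

Charges are IAO charges. The labelled atoms are N1, the ring nitrogen; C5, the ring carbon bearing the acetyl group; C8, the ring carbon bearing the methyl group; and C2, the ring methylene carbon; at them C2-C8 breaks, C2-C5 and N1-C8 rise to double bonds, and C5-N1 drops to a single bond. At the transition state the labelled atoms bear about as much charge, signs aside, as at the reactant end of the path. Of every 100 steps computed alike whose labelled atoms bear about as much charge, signs aside, at the transition state, acetonitrile in the conductor-like model lowers the barrier in 48, leaves it about the same in 35 and raises it in 17: this step is one of the 35 with about the same barrier; in SMD acetonitrile raises this step's barrier.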